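`C[C:3]1=[C:5](c2ccncc2)[CH2:8][C:7](=[O:1])[CH2:2]1>>C[C:3]([C:5](c1ccncc1)=[CH2:8])=[CH2:2].[C-:7]#[O+:1]`

`C[Si](C)(C)[C:5]1=[C:3](C)[CH2:2][C:7](=[O:1])[CH2:8]1>>C[Si](C)(C)[C:5]([C:3](C)=[CH2:2])=[CH2:8].[C-:7]#[O+:1]`

One class holds both reactions shown: taken from left to right as drawn, either one is a cheletropic loss of carbon monoxide from a cyclic ketone to a diene.

In both the 4-pyridyl member and the trimethylsilyl member, the left-hand side is a single molecule built on a five-membered carbon ring of C2, C3, C5, C8 and C7. C7 is the ketone carbon, double-bonded to O1 and flanked by the methylene carbons C2 and C8. C3 carries a methyl group and is double-bonded to C5. The right-hand side of each is two molecules: carbon monoxide, made of C7 and O1, and an open-chain diene with C2 and C8 as its methylene ends. C8-C7 and C2-C7 are gone on that side. C8-C5 and C3-C2 are single on the left-hand side and double on the right-hand side, while C5-C3 is double on the left-hand side and single on the right-hand side. C7-O1 is double in the ketone and triple in carbon monoxide. The one group that is changed stands on C5: a pyridine ring joined through the carbon opposite its nitrogen in the 4-pyridyl member, a silicon bearing three methyl groups in the trimethylsilyl member. On the left-hand side, that group sits on an atom whose bonds change, next to C8 and two bonds from C7. On the right-hand side, it sits on C5 as an inner carbon of the diene.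

Either member's reaction energy is a difference between the separate, relaxed molecules of the two sides: right-hand side less left-hand side; the four reaction energies are electronic energies, computed for the gas phase; the structures of reactants and products were optimised once, at B3LYP-D3(BJ)/def2-SVP, and both levels use them; two reaction energies within 1.0 kcal/mol of each other are too close to call; otherwise the more negative one is named as the lower.

At M06-2X/def2-TZVP the 4-pyridyl member shows a reaction energy of 25.4 kcal/mol, the trimethylsilyl member one of 26.4 kcal/mol: a difference of 1.0 kcal/mol, too close to call.

The 4-pyridyl member's reaction energy at ωB97M-V/def2-TZVP amounts to 26.6 kcal/mol, the trimethylsilyl member's to 27.7 kcal/mol: a difference of 1.1 kcal/mol, and the 4-pyridyl member lies lower.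

Run the trimethylsilyl member's reaction forwards and the 4-pyridyl member's backwards, on paper: the energy of that exchange is the trimethylsilyl member's reaction energy less the 4-pyridyl member's.

Putting ωB97M-V/def2-TZVP in place of M06-2X/def2-TZVP shifts the 4-pyridyl member's reaction energy by +1.2 kcal/mol and the trimethylsilyl member's by +1.3 kcal/mol: the difference goes from +1.0 kcal/mol to +1.1 kcal/mol, a change of 0.1 kcal/mol.

For this class the count runs over 320 pairs, which draw on 264 reactions: the median shift of a reaction energy is 1.8 kcal/mol in size, the median change of a difference 0.3 kcal/mol; eight in ten differences change by 0.5 kcal/mol or less; 173 pairs can be ranked at M06-2X/def2-TZVP, and at ωB97M-V/def2-TZVP the ranking is unchanged in 154, reversed in none and lost, as too close, in 19; this pair is one of the pairs counted for the class.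

If a further pair from the class is to be judged, take the difference at ωB97M-V/def2-TZVP to be its value at M06-2X/def2-TZVP: within 0.5 kcal/mol of that value eight times out of ten; in 154 of the 173 ranked pairs the lower member stays the same; a difference changes by 0.3 kcal/mol in the median, a reaction energy on its own shifts by 1.8 kcal/mol: at least twice as much; the counts compare one setting with the other and give no verdict on either level.

Carried over unchanged, this pair's difference would be off by 0.1 kcal/mol, within the 0.5 kcal/mol allowed; no ranking can be given at M06-2X/def2-TZVP; at ωB97M-V/def2-TZVP the 4-pyridyl member is the lower.

How often such an estimate holds was counted on some computed cases of the class; for further cases it may hold less often.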